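Across `N#Cc1ccc(/[CH:2]=[CH:9]\[CH2:7][N:4]=[N+:3]=[N-:6])cc1>>N#Cc1ccc([C@H:2]([CH:9]=[CH2:7])[N:6]=[N+:3]=[N-:4])cc1`, the bond to make is N6-C2 and the bond to break is N4-C7. The step drawn here, read from left to right, is a [3,3]-sigmatropic shift of an allylic azide (Winstein rearrangement). On the left stands a benzene ring with two substituents para to each other: a cyano group and a three-carbon chain attached through C2. In that chain C2 carries one hydrogen and is double-bonded to C9, with the ring and C7 drawn cis. C9 carries one hydrogen and a single bond to C7, a methylene carbon. C7 holds the azide through N4; N3 is the middle nitrogen with the formal plus charge, and N6 is the free end with the formal minus charge. Reading along the atoms, N6, N3, N4, C7, C9 and C2 form an open chain, and the new bond joins its two ends. On the right stands a branched isomer. C9-C2 drops to a single bond and C7-C9 rises to a double bond, making C7 the methylene end of a vinyl group. C2 now bears four different groups, the ring, a hydrogen, the vinyl group and the azide, and it is drawn as a stereocentre. The azide is attached through N6, and N4 is the free end with the formal minus charge. By reaction energy is meant the difference between the reactant and the product, each at its lowest located minimum; the geometries come from B3LYP-D3(BJ)/def2-SVP and stay the same at both levels; electronic energies in the gas phase are used throughout. From M06-2X/def2-TZVP to ωB97M-V/def2-TZVP this step's reaction energy goes from 1.1 kcal/mol to 0.3 kcal/mol: the reaction energy shifts by -0.8 kcal/mol. Among the 108 steps counted for this class, the shift has a median of -0.7 kcal/mol, eight of ten from -1.0 kcal/mol to -0.1 kcal/mol; among those counted, this step lies inside that span. Given a further step of the class, the estimate of the reaction energy at ωB97M-V/def2-TZVP is the value at M06-2X/def2-TZVP less 0.7 kcal/mol, usually to within 0.6 kcal/mol, as far as that span reaches from the median; the margin tells how well the one level can stand in for the other in this class, not how accurate either is. Worked on this step, 1.1 kcal/mol less 0.7 kcal/mol makes 0.4 kcal/mol; the value computed at ωB97M-V/def2-TZVP is 0.3 kcal/mol; 0.1 kcal/mol apart, inside the margin.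

How often such an estimate holds was counted on some computed cases of the class; for further cases it may hold less often.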